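How high is the barrier of the step from `CC[N:9]1[CH2:2][CH2:3][C:6]1=O` to `CCN=C=O` and `C=C`, and which number does that word stand for?

The ethyl group sits on N9, the carbonyl oxygen sits on C6, and C2 and C3 are plain methylene carbons. The ring of `CC[N:9]1[CH2:2][CH2:3][C:6]1=O` has four atoms, joined in the order N9, C2, C3, C6. C2-N9 and C3-C6 break, C3-C2 rises to a double bond and N9-C6 gains double-bond character. As drawn, from left to right, this step is a [2+2] cycloreversion of a beta-lactam to an alkene and an isocyanate.

The forecaster reasoned that the small ring would release energy along the path. The forecaster thought that N9 and the carbonyl group would give the path some polar assistance. The forecaster judged the saddle point to be costly because both ring bonds should be largely broken there while the new pi bonds would be only partly formed. For the whole step it expected two single bonds to be traded for two pi bonds. It reasoned that the release from the ring should offset only part of that deficit, so the step should be uphill.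

Now for the numbers: energies are given in electronic energy at ωB97M-V/def2-TZVP//B3LYP-D3(BJ)/def2-SVP in the gas phase, unless something else is named, and a barrier is counted from the reactant at its lowest located minimum. The calculation finds a barrier of 60.5 kcal/mol in electronic energy above the reactant at its lowest located minimum at ωB97M-V/def2-TZVP//B3LYP-D3(BJ)/def2-SVP in the gas phase. The blind forecast of 46.0 kcal/mol for the barrier in electronic energy above the reactant at its lowest located minimum at ωB97M-V/def2-TZVP//B3LYP-D3(BJ)/def2-SVP in the gas phase came out 14.5 kcal/mol too low.

Next on the ladder of energies comes a barrier of 57.1 kcal/mol in electronic energy with zero-point energy above the reactant at its lowest located minimum at ωB97M-V/def2-TZVP//B3LYP-D3(BJ)/def2-SVP in the gas phase. Enthalpy gives a barrier of 57.6 kcal/mol in enthalpy above the reactant at its lowest located minimum at ωB97M-V/def2-TZVP//B3LYP-D3(BJ)/def2-SVP in the gas phase. The free energy stands at a barrier of 56.4 kcal/mol in free energy (harmonic, 1 atm) above the reactant at its lowest located minimum at ωB97M-V/def2-TZVP//B3LYP-D3(BJ)/def2-SVP in the gas phase. Put as a shift, going from electronic energy to free energy (harmonic, 1 atm) at B3LYP-D3(BJ)/def2-SVP in the gas phase lowers the barrier, counted from the reactant at its lowest located minimum, by 4.0 kcal/mol.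

The treatment of low modes after Grimme gives each vibration an entropy between that of a harmonic oscillator and that of a free rotor, closer to the rotor the softer the vibration, while zero-point energy and enthalpy stay harmonic. With this treatment the result is a barrier of 56.6 kcal/mol in free energy (low modes after Grimme, 1 atm) above the reactant at its lowest located minimum at ωB97M-V/def2-TZVP//B3LYP-D3(BJ)/def2-SVP in the gas phase. The other standard state gives a barrier of 56.4 kcal/mol in free energy (harmonic, 1 M) above the reactant at its lowest located minimum at ωB97M-V/def2-TZVP//B3LYP-D3(BJ)/def2-SVP in the gas phase. With both changes in place there is a barrier of 56.6 kcal/mol in free energy (low modes after Grimme, 1 M) above the reactant at its lowest located minimum at ωB97M-V/def2-TZVP//B3LYP-D3(BJ)/def2-SVP in the gas phase.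

The minimum at the reactant end of the path is a starting point of its own, and from it the count gives a barrier of 60.5 kcal/mol in electronic energy above the minimum at the reactant end of the path at ωB97M-V/def2-TZVP//B3LYP-D3(BJ)/def2-SVP in the gas phase.

Beyond the saddle point lies the balance of the whole step, with a reaction energy of 18.5 kcal/mol in electronic energy between the separate, relaxed molecules of the two sides at ωB97M-V/def2-TZVP//B3LYP-D3(BJ)/def2-SVP in the gas phase. The blind forecast of 11.0 kcal/mol for the reaction energy in electronic energy between the separate, relaxed molecules of the two sides at ωB97M-V/def2-TZVP//B3LYP-D3(BJ)/def2-SVP in the gas phase came out 7.5 kcal/mol too low.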